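`C[C@H:5]([CH:2]=[CH2:4])[O:9][C:6](C)=[CH2:8]`

Two bonds carry the step: C8-C4 forms and O9-C5 breaks. In the reactant `C[C@H:5]([CH:2]=[CH2:4])[O:9][C:6](C)=[CH2:8]` the oxygen O9 links two pieces. On one side stands C5, which bears a methyl group and the vinyl unit made of C2 and C4. On the other side stands C6, which bears a methyl group and the methylene end C8. The two terminal carbons C4 and C8 are joined to nothing but their own neighbours, and they are the atoms that have to meet. The remaining four bonds of the chain adjust to this. C6-O9 rises to a double bond, and C5-C2 rises to a double bond. C8-C6 drops to a single bond, and C2-C4 drops to a single bond. The outcome is the ketone `C/[CH:5]=[CH:2]/[CH2:4][CH2:8][C:6](C)=[O:9]`, in which the new alkene lies between C5 and C2 and the carbonyl group sits at C6. At the saddle point the reacting atoms C4, C2, C5, O9, C6 and C8 form a ring of six atoms, and its shape is a chair.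

The saddle point and the minima on both sides were optimised once, and all other levels are single points on those structures. How high is the barrier of this step at the level of the optimisation? What do the other levels give for it, and for the reaction energy? An energy needs its convention: the level is B3LYP-D3(BJ)/def2-SVP in the gas phase and the energies are given in electronic energy, unless something else is named; a barrier is counted from the reactant at its lowest located minimum.

For the climb to the chair, with the saddle point and the minima on both sides kept as optimised at B3LYP-D3(BJ)/def2-SVP, the barrier in electronic energy above the reactant at its lowest located minimum in the gas phase comes to 24.8 kcal/mol at B3LYP-D3(BJ)/def2-SVP, 23.6 kcal/mol at B3LYP-D3(BJ)/6-31G(d), 27.2 kcal/mol at PBE0-D3(BJ)/def2-SVP and 30.2 kcal/mol at ωB97M-V/def2-TZVP.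

The energy of the ketone against the reactant comes next. The optimisation level yields a reaction energy in electronic energy between the separate, relaxed molecules of the two sides at B3LYP-D3(BJ)/def2-SVP in the gas phase that comes to -20.1 kcal/mol. With the other basis set, the calculation finds a reaction energy in electronic energy between the separate, relaxed molecules of the two sides at B3LYP-D3(BJ)/6-31G(d)//B3LYP-D3(BJ)/def2-SVP in the gas phase that comes to -20.6 kcal/mol. The next level has a reaction energy in electronic energy between the separate, relaxed molecules of the two sides at PBE0-D3(BJ)/def2-SVP//B3LYP-D3(BJ)/def2-SVP in the gas phase that comes to -21.8 kcal/mol. The remaining one delivers a reaction energy in electronic energy between the separate, relaxed molecules of the two sides at ωB97M-V/def2-TZVP//B3LYP-D3(BJ)/def2-SVP in the gas phase that comes to -19.7 kcal/mol.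

Now the shifts of the barrier against the level of the optimisation, in the same order. In electronic energy in the gas phase, the change from B3LYP-D3(BJ)/def2-SVP to B3LYP-D3(BJ)/6-31G(d)//B3LYP-D3(BJ)/def2-SVP lowers the barrier, counted from the reactant at its lowest located minimum, by 1.2 kcal/mol. In electronic energy in the gas phase, the change from B3LYP-D3(BJ)/def2-SVP to PBE0-D3(BJ)/def2-SVP//B3LYP-D3(BJ)/def2-SVP raises the barrier, counted from the reactant at its lowest located minimum, by 2.4 kcal/mol. In electronic energy in the gas phase, the change from B3LYP-D3(BJ)/def2-SVP to ωB97M-V/def2-TZVP//B3LYP-D3(BJ)/def2-SVP raises the barrier, counted from the reactant at its lowest located minimum, by 5.5 kcal/mol.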